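`[O:4]=[CH2:8].C/N=[C:6](\C)[CH:9]=O`

Start with the drawn structures. The first reactant is formaldehyde, `[O:4]=[CH2:8]`, in both members. The second is an imine whose carbon C6 bears a formyl group through C9: `C/N=[C:6](\C)[CH:9]=O` in the methyl member and `C/N=[C:6](\O)[CH:9]=O` in the hydroxy member. The product, `C/N=[C:6](\C)[CH2:8][O:4][CH:9]=O` or `C/N=[C:6](\O)[CH2:8][O:4][CH:9]=O`, has the formaldehyde unit sitting between C6 and C9. Two bonds form, C8-C6 and C9-O4. One bond, C6-C9, breaks. The four reacting atoms make a ring of four at the transition state. The one group that varies sits directly on C6, an atom that takes on one bond and gives up another.

From the structures the forecaster reasoned that C6 would be short of electron density while the formyl group changes partners. It thought that a hydroxy oxygen could feed a lone pair into that deficit, and that a methyl group would offer only weak support. The forecaster argued that the hydroxy reactant should have some of this stabilisation to begin with, but it judged that the demand would be greater at the transition state. It expected the hydroxy member to come out with the lower barrier.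

For the energies, the level is B3LYP-D3/TZVP in the gas phase and the energies are given in electronic energy, unless something else is named; a barrier is counted from the separate reactants, each as the data set optimised it on its own. The energies are the RGD1 data set's own, at B3LYP-D3/TZVP; the set assigned each saddle point to its reaction with a trained classifier and reports no path followed from any of them at a DFT level; bond orders and charges are ours, at B3LYP-D3(BJ)/def2-SVP on the data set's geometries. On the two barriers: the blind forecast that the hydroxy member would have the lower barrier does not hold: the barrier in electronic energy at B3LYP-D3/TZVP in the gas phase (above the separate reactants, each as the data set optimised it on its own) for the methyl member, 55.4 kcal/mol, and that for the hydroxy member, 54.6 kcal/mol, are about the same. Put as a difference, the barrier in electronic energy at B3LYP-D3/TZVP in the gas phase (above the separate reactants, each as the data set optimised it on its own) of the hydroxy member and that of the methyl member lie 0.8 kcal/mol apart, which counts as about the same.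

Now the two transition states, atom by atom. A word on the quantities: the charges are IAO charges and the bond orders are of Wiberg's kind, in the IAO basis, at B3LYP-D3(BJ)/def2-SVP on the data set's geometries. The varied group stands on C6, and there the calculation gives this comparison: the charge on C6 at the transition state of the hydroxy member, 0.23 e, is more positive than that at the transition state of the methyl member, 0.08 e. Next comes the oxygen that receives the formyl group, where the charge on O4 at the transition state of the hydroxy member, -0.41 e, is more positive than that at the transition state of the methyl member, -0.44 e. For the bond made to that oxygen, the calculation finds that the share of its change in bond order that C9-O4 has made at the transition state of the methyl member, 40%, is smaller than that at the transition state of the hydroxy member, 47%. Within the methyl member, at the transition state of the methyl member, C8-C6 and C9-O4 are about equally far along. Within the hydroxy member, at the transition state of the hydroxy member, C6-C9 and C9-O4 are about equally far along. For the remaining bonds and atoms of the ring, the two members are about the same in the share of its change in bond order that C8-C6 has made, the share of its change in bond order that C6-C9 has made, the charge on C9 and the charge on C8, all at the transition state. As to position, the transition state is central in both members. That leaves the product side, where the calculation finds that the reaction energy in electronic energy at B3LYP-D3/TZVP in the gas phase (between the molecules of the two sides, each as the data set optimised it on its own) for the methyl member, -25.8 kcal/mol, is higher than that for the hydroxy member, -28.1 kcal/mol.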